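Notes to self, straight from the drawing: a cyclopropyl group sits on the nitrogen of the nitrone, the nitrone carbon carries two hydrogens, and a difluorophenyl ring sits on the carbon of the cyano group. The reaction as drawn: `C1CC1[N+:3](=[CH2:1])[O-:9].Fc1cc(F)cc([C:6]#[N:2])c1>>Fc1cc(F)cc([C:6]2=[N:2][CH2:1][N:3](C3CC3)[O:9]2)c1`. The step drawn here, read from left to right, is a 1,3-dipolar cycloaddition of a nitrone to a cyano group.

Start with the nitrone, `[CH2:1]=[N+:3]([O-:9])C1CC1`. Its three reacting atoms are C1, N3 and O9. C1 is a methylene end, joined by a double bond to N3. N3 carries the formal plus charge and is also bonded to the cyclopropyl group. O9 carries the formal minus charge and has N3 as its one bonding partner.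

The other molecule is `[N:2]#[C:6]c1cc(F)cc(F)c1`, a benzene ring with a cyano group and two fluorines, each fluorine meta to the cyano group. Its reacting atoms are C6, the cyano carbon attached to the benzene ring, and N2, the terminal nitrogen, joined to C6 by a triple bond.

Two bonds form. C1-N2 joins the methylene carbon to the cyano nitrogen, and O9-C6 joins the nitrone oxygen to the cyano carbon. C1-N3 drops to a single bond, and N2-C6 drops to a double bond. The product, `Fc1cc(F)cc([C:6]2=[N:2][CH2:1][N:3](C3CC3)[O:9]2)c1`, has a five-membered ring and carries no formal charges. In it, C1 is a methylene group between N2 and N3, and C6 is bonded to O9 and to the difluorophenyl ring.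

As its zero a barrier has the separated molecules; a solvent model enters by single points alone, on the geometries optimised in the gas phase; all barriers rest on electronic energies from B3LYP-D3(BJ)/def2-SVP. This step has a barrier of 8.6 kcal/mol in the gas phase and one of 10.8 kcal/mol in a conductor-like polarizable continuum model of toluene; the shift with the change of medium is +2.2 kcal/mol. Looking at all 56 counted steps of this class, a median shift of +2.2 kcal/mol is found, and a span of +0.9 kcal/mol to +3.3 kcal/mol for eight of ten; this step, itself counted, lies within that span. As for a further step of this class, its barrier in the gas phase plus 2.2 kcal/mol stands for the one in the conductor-like model of toluene, in most cases within 1.3 kcal/mol (so far does the span reach from its median); the margin tells how well the one medium's barrier can stand in for the other's, nothing on the continuum model's accuracy; with 1.3 kcal/mol of margin on 2.2 kcal/mol, eight cases of ten share the sign of the shift, while its size runs from +0.9 kcal/mol to +3.3 kcal/mol. For the step at hand, 8.6 kcal/mol plus 2.2 kcal/mol gives 10.8 kcal/mol, the very value computed in the conductor-like model of toluene, to the tenth; with nothing added the gap would be 2.2 kcal/mol.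

How often such an estimate holds was counted on some computed cases of the class; for further cases it may hold less often.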